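`CC(C)[C:9]1=[C:6](C(F)(F)F)[CH2:5][S:4](=O)(=O)[CH2:8]1`

Both reactants are five-membered rings that hold one sulfur atom bearing two oxygens and one carbon-carbon double bond. The ring runs S4, C5, C6, C9, C8 and back to S4, with the double bond between C9 and C6. C5 and C8 are methylene carbons, and the trifluoromethyl group sits on C6 in both molecules. C9 carries the group that varies: isopropyl in `CC(C)C1=C(C(F)(F)F)CS(=O)(=O)C1`, methoxycarbonyl in `COC(=O)C1=C(C(F)(F)F)CS(=O)(=O)C1`. Nothing else in the two rings differs. For the isopropyl member the step reads `CC(C)[C:9]1=[C:6](C(F)(F)F)[CH2:5][S:4](=O)(=O)[CH2:8]1>>CC(C)[C:9]([C:6](C(F)(F)F)=[CH2:5])=[CH2:8].O=[S:4]=O`. Sulfur dioxide leaves as C5-S4 and C8-S4 break, C5-C6 and C9-C8 rise to double bonds, and C6-C9 drops to a single bond. The varied group stands on an atom that keeps all its neighbours through the step, directly next to C8, which loses its bond to S4.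

From the structures the forecaster expected the ester group to conjugate with the growing C9-C8 double bond and the whole diene at the transition state, whereas in the reactant it would be conjugated with one ring double bond only. The forecaster thought the ester group would also pull electron density out of the ring and weaken the bonds between sulfur and its carbon neighbours in the reactant. The isopropyl group was thought to do neither of these things. The forecaster concluded that the methoxycarbonyl member would have the lower barrier, and it guessed a definite size for the gap.

Barriers are counted from the reactant at its lowest located minimum; unless something else is named they are given in electronic energy, in the gas phase, at ωB97M-V/def2-TZVP//B3LYP-D3(BJ)/def2-SVP. The blind forecast that the methoxycarbonyl member would have the lower barrier holds: the barrier in electronic energy above the reactant at its lowest located minimum at ωB97M-V/def2-TZVP//B3LYP-D3(BJ)/def2-SVP in the gas phase for the methoxycarbonyl member, 33.2 kcal/mol, is lower than that for the isopropyl member, 35.4 kcal/mol. As to the size of the gap, the blind forecast of 2.0 kcal/mol for the gap by which the methoxycarbonyl member would lie below the other, both barriers taken in electronic energy above the reactant at its lowest located minimum at ωB97M-V/def2-TZVP//B3LYP-D3(BJ)/def2-SVP in the gas phase, came out 0.2 kcal/mol too small, which counts as a hit. Between the two members, the barrier in electronic energy above the reactant at its lowest located minimum at ωB97M-V/def2-TZVP//B3LYP-D3(BJ)/def2-SVP in the gas phase of the isopropyl member lies 2.2 kcal/mol above that of the methoxycarbonyl member.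

Charges are IAO charges and bond orders are Wiberg bond orders in the IAO basis, at B3LYP-D3(BJ)/def2-SVP. C8, bonded directly to C9, is the atom to ask about at the transition state. The charge on C8 at the transition state of the isopropyl member, -0.34 e, is more negative than that at the transition state of the methoxycarbonyl member, -0.31 e. On the breaking bonds C5-S4 and C8-S4, and on the atoms C5 and S4, the two members are about the same in the share of its change in bond order that C5-S4 has made, the share of its change in bond order that C8-S4 has made, the charge on C5 and the charge on S4, all at the transition state. Along the path, the transition state is central in both members.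

The step ends in sulfur dioxide, `O=S=O`, and a diene: `C=C(C(=C)C(F)(F)F)C(C)C` for the isopropyl member, `C=C(C(=C)C(F)(F)F)C(=O)OC` for the methoxycarbonyl member. The reaction energy in electronic energy between the separate, relaxed molecules of the two sides at ωB97M-V/def2-TZVP//B3LYP-D3(BJ)/def2-SVP in the gas phase for the methoxycarbonyl member, 14.4 kcal/mol, is lower than that for the isopropyl member, 18.8 kcal/mol.

A second pair of barriers closes the comparison. The isopropyl member shows a barrier of 20.7 kcal/mol in electronic energy above the reactant at its lowest located minimum at B3LYP-D3(BJ)/def2-SVP in the gas phase for the isopropyl member. The methoxycarbonyl member has a barrier of 19.7 kcal/mol in electronic energy above the reactant at its lowest located minimum at B3LYP-D3(BJ)/def2-SVP in the gas phase for the methoxycarbonyl member.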